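We write the step on the board and start from the bonds that have to be made and broken: `C[C:7](O)=[O:3].[H]/N=[CH:2]/[NH:9]C>>[H]/N=[CH:2]/[O:3][C:7](C)(O)[NH:9]C`. N9-C7 forms, C2-O3 forms, N9-C2 breaks, and C7-O3 drops to a single bond. Let us read the two sides slowly. On the left, C7 carries a methyl group, a hydroxyl group and its double bond to O3. C2 is joined to N9 and, by a double bond, to the other nitrogen, while N9 carries a methyl group and a hydrogen. On the right, C7 has four single bonds: to its methyl group, its hydroxyl group, O3 and N9. C2 keeps its double bond to the other nitrogen and is now joined to O3. So N9 changes partner from C2 to C7, and O3 ends up bridging C7 and C2. At the saddle point, C2, O3, C7 and N9 form a ring of four atoms.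

The saddle point and the minima on both sides are optimised at B3LYP-D3(BJ)/def2-SVP in the gas phase, and every other level here is a single point on those geometries. How high is this saddle point at the geometry's own level? What does each further level give for it? And by how much does each differ from the first number?

What follows is electronic energy at B3LYP-D3(BJ)/def2-SVP in the gas phase wherever nothing else is named, with each barrier counted from the separated molecules. For the saddle point on the board, the calculation gives a barrier of 50.6 kcal/mol in electronic energy above the separated molecules at B3LYP-D3(BJ)/def2-SVP in the gas phase. Staying with the same basis set, our next single point comes to a barrier of 56.1 kcal/mol in electronic energy above the separated molecules at B3LYP/def2-SVP//B3LYP-D3(BJ)/def2-SVP in the gas phase. Two levels remain, each with a functional of its own and a second basis set. The first of them puts on this saddle point a barrier of 50.1 kcal/mol in electronic energy above the separated molecules at M06-2X/def2-TZVP//B3LYP-D3(BJ)/def2-SVP in the gas phase. The other one yields a barrier of 49.7 kcal/mol in electronic energy above the separated molecules at ωB97M-V/def2-TZVP//B3LYP-D3(BJ)/def2-SVP in the gas phase.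

Now we turn to the differences, each taken against the geometry's own level, in the same order down the board. Going from B3LYP-D3(BJ)/def2-SVP to B3LYP/def2-SVP//B3LYP-D3(BJ)/def2-SVP, in electronic energy in the gas phase, raises the barrier, counted from the separated molecules, by 5.5 kcal/mol. Next in the column, going from B3LYP-D3(BJ)/def2-SVP to M06-2X/def2-TZVP//B3LYP-D3(BJ)/def2-SVP, in electronic energy in the gas phase, moves the barrier, counted from the separated molecules, by 0.6 kcal/mol, which counts as about the same. And for the final entry, going from B3LYP-D3(BJ)/def2-SVP to ωB97M-V/def2-TZVP//B3LYP-D3(BJ)/def2-SVP, in electronic energy in the gas phase, moves the barrier, counted from the separated molecules, by 1.0 kcal/mol, which counts as about the same.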